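Two bonds have to be made, as drawn in `Br[C:8]([CH:1]=[CH2:9])=[CH2:4].COC[C:7](C)=[S:3]>>COC[C@@:7]1(C)[CH2:4][C:8](Br)=[CH:1][CH2:9][S:3]1`: C4-C7 forms and C9-S3 forms. No bond breaks outright. Along the way C7-S3 drops to a single bond, C8-C1 rises to a double bond, and C4-C8 and C1-C9 drop to single bonds.

That drawing is one of several choices. The diene `Br[C:8]([CH:1]=[CH2:9])=[CH2:4]` has two ends, C4 and C9, and the partner `COC[C:7](C)=[S:3]` offers two atoms, C7 and S3. The bromine sits on C8, the inner carbon next to C4. The pairing can also run the other way: `Br[C:8]([CH:1]=[CH2:9])=[CH2:4].COC[C:7](C)=[S:3]>>COC[C@@:7]1(C)[CH2:9][CH:1]=[C:8](Br)[CH2:4][S:3]1` makes C9-C7 and C4-S3. In its product the sulfur is bonded to the methylene next to the bromine-bearing carbon, whereas in `COC[C@@:7]1(C)[CH2:4][C:8](Br)=[CH:1][CH2:9][S:3]1` the sulfur is bonded to the methylene next to C1.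

Each pairing also comes in an endo and an exo form, named by the methoxymethyl group. The exo forms lead to `COC[C@:7]1(C)[CH2:4][C:8](Br)=[CH:1][CH2:9][S:3]1` and `COC[C@:7]1(C)[CH2:9][CH:1]=[C:8](Br)[CH2:4][S:3]1`, drawn with the other configuration at C7. These are the mirror images of the endo products, but the drawn hand is arbitrary, as each path gives both enantiomers. The same two molecules thus have four paths: the endo sulfur opposite inner substituent path, the endo sulfur near inner substituent path, the exo sulfur opposite inner substituent path and the exo sulfur near inner substituent path. How far have the new bonds come at each saddle point? How high is each barrier? Does the pairing or the endo and exo label separate the paths?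

Take the endo form of the pairing that joins C4 to C7. The reacting atoms form a ring of six atoms, and the optimised structure has C4-C7 at 2.28 Å and C9-S3 at 2.57 Å at the transition state of the endo sulfur opposite inner substituent path. How far have these bonds come? By bond order is meant the Wiberg bond order in the IAO basis, at B3LYP-D3(BJ)/def2-SVP. In those terms, the two forming bonds have made 32% of their change in bond order on average at the transition state of the endo sulfur opposite inner substituent path. The same structure comes with a synchronicity of 0.95 at the transition state of the endo sulfur opposite inner substituent path.

Now swap the pairing and stay endo. Again six reacting atoms form the ring, and the saddle point has C9-C7 at 2.28 Å and C4-S3 at 2.55 Å at the transition state of the endo sulfur near inner substituent path. Here the two forming bonds have made 32% of their change in bond order on average. The balance of the two bonds appears as a synchronicity of 0.99 at the transition state of the endo sulfur near inner substituent path.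

The exo forms repeat the two pairings. Joining C4 to C7 gives C4-C7 at 2.27 Å and C9-S3 at 2.58 Å at the transition state of the exo sulfur opposite inner substituent path. For this structure, the two forming bonds have made 32% of their change in bond order on average. It comes with a synchronicity of 0.93 at the transition state of the exo sulfur opposite inner substituent path.

Joining C9 to C7 in the exo form gives C9-C7 at 2.28 Å and C4-S3 at 2.54 Å at the transition state of the exo sulfur near inner substituent path. The progress reads the same way: the two forming bonds have made 33% of their change in bond order on average. This structure has a synchronicity of 0.99 at the transition state of the exo sulfur near inner substituent path.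

How high are the four barriers? Energies are given in electronic energy at ωB97M-V/def2-TZVP//B3LYP-D3(BJ)/def2-SVP in the gas phase and a barrier is counted from the separated molecules, unless something else is named. For the four paths, in rising order of the barrier in electronic energy above the separated molecules at ωB97M-V/def2-TZVP//B3LYP-D3(BJ)/def2-SVP in the gas phase: the endo sulfur opposite inner substituent path, 9.9 kcal/mol; the endo sulfur near inner substituent path, 11.4 kcal/mol, and the exo sulfur opposite inner substituent path, 11.4 kcal/mol, and the exo sulfur near inner substituent path, 12.4 kcal/mol, about the same.

Within the endo pair, the endo sulfur opposite inner substituent path is favoured over the endo sulfur near inner substituent path, of the paths computed. In numbers, the barrier in electronic energy above the separated molecules at ωB97M-V/def2-TZVP//B3LYP-D3(BJ)/def2-SVP in the gas phase of the endo sulfur near inner substituent path lies 1.5 kcal/mol above that of the endo sulfur opposite inner substituent path. Set against the exo form of the same pairing, the barrier in electronic energy above the separated molecules at ωB97M-V/def2-TZVP//B3LYP-D3(BJ)/def2-SVP in the gas phase of the endo sulfur opposite inner substituent path lies 1.5 kcal/mol below that of the exo sulfur opposite inner substituent path. Set against the remaining path, the barrier in electronic energy above the separated molecules at ωB97M-V/def2-TZVP//B3LYP-D3(BJ)/def2-SVP in the gas phase of the endo sulfur opposite inner substituent path lies 2.5 kcal/mol below that of the exo sulfur near inner substituent path. The whole series shows a range of 2.5 kcal/mol between the lowest and the highest value of the barrier in electronic energy above the separated molecules at ωB97M-V/def2-TZVP//B3LYP-D3(BJ)/def2-SVP in the gas phase in the series.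

What sets the transition states apart? Their place on the path comes next: the transition state is early in all four paths. For the two near paths the balance of the new bonds can be named. In the endo form, C9-C7 and C4-S3 are about equally far along at the transition state of the endo sulfur near inner substituent path. In the exo form, C9-C7 and C4-S3 are about equally far along at the transition state of the exo sulfur near inner substituent path.

And the products at the far side of these saddle points? In rising order of the reaction energy in electronic energy between the separate, relaxed molecules of the two sides at ωB97M-V/def2-TZVP//B3LYP-D3(BJ)/def2-SVP in the gas phase: the endo sulfur near inner substituent path, -43.8 kcal/mol, and the endo sulfur opposite inner substituent path, -43.8 kcal/mol, and the exo sulfur near inner substituent path, -43.8 kcal/mol, and the exo sulfur opposite inner substituent path, -43.8 kcal/mol, about the same.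

Another set of barriers remains, from the method used for the geometries. The two opposite paths show a 2.6 kcal/mol barrier in electronic energy above the separated molecules at B3LYP-D3(BJ)/def2-SVP in the gas phase on the endo sulfur opposite inner substituent path and a 4.1 kcal/mol barrier in electronic energy above the separated molecules at B3LYP-D3(BJ)/def2-SVP in the gas phase on the exo sulfur opposite inner substituent path. The two near paths show a 4.6 kcal/mol barrier in electronic energy above the separated molecules at B3LYP-D3(BJ)/def2-SVP in the gas phase on the endo sulfur near inner substituent path and a 5.4 kcal/mol barrier in electronic energy above the separated molecules at B3LYP-D3(BJ)/def2-SVP in the gas phase on the exo sulfur near inner substituent path.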